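The molecule `O=[C:9]=[CH:3]Cl` carries a chlorine and a hydrogen on C3, and C3 is doubly bonded to C9, which is doubly bonded in turn to its own unlabelled oxygen. The molecule `CC(Cl)=[C:5]=[O:1]` has C5 between two double bonds as well: one runs to O1, the other to a carbon bearing a methyl group and a chlorine. Both are ketenes, and each has one chlorine on its terminal carbon. They combine to `C/C(Cl)=[C:5]1/[C@H:3](Cl)[C:9](=O)[O:1]1`. The product is drawn with a four-membered ring of three carbons and one oxygen. Going round it from C3, the atoms are C5, O1 and C9, and C9 is bonded back to C3. The two molecules enter the ring through different double bonds. In the molecule with the hydrogen the reacting pair is C3 and C9, the carbon-carbon double bond of the ketene unit. In the molecule with the methyl group the reacting pair is C5 and O1, the carbon-oxygen double bond, and the double bond from C5 to the carbon with the methyl group stays in place, now outside the ring. The oxygen on C9 stays outside the ring as a carbonyl oxygen, so the ring is a lactone. C3 ends with four single bonds, to hydrogen, chlorine, C5 and C9, and is drawn as a stereocentre. C5 and C9 each go from two double bonds to one double bond and two single bonds. O1 goes from a terminal carbonyl oxygen to a ring oxygen bridging C5 and C9. Two bonds form in this step, one between carbons and one between carbon and oxygen, and none breaks.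

Energies are electronic, at B3LYP-D3(BJ)/def2-SVP; the barrier is counted from the complex of the two partners; each number in a solvent rests on single points at the gas-phase geometries and is set against the gas phase; 0.5 kcal/mol or less counts as about the same. The calculation gives this step a barrier of 18.9 kcal/mol in the gas phase. O1 stays bonded to C5 across the step and gains C9 as a neighbour. Acetonitrile lowers the barrier by 1.8 kcal/mol in the conductor-like model and lowers it by 2.0 kcal/mol in SMD. Each chlorine stays on the carbon that bears it in the reactants. Toluene lowers the barrier by 1.0 kcal/mol in the conductor-like model and lowers it by 1.2 kcal/mol in SMD. Of the two solvents in the conductor-like model, acetonitrile gives the lower barrier, by 0.8 kcal/mol. Charges are IAO charges. The labelled atoms are C3 and C9 of the molecule with the hydrogen and C5 and O1 of the molecule with the methyl group: C3-C5 forms, C9-O1 forms, C3-C9 drops to a single bond and C5-O1 drops to a single bond. Signs aside, the labelled atoms bear about as much charge at the transition state as at the reactant end of the path. Of every 100 steps computed alike whose labelled atoms bear about as much charge, signs aside, at the transition state, acetonitrile in the conductor-like model lowers the barrier in 51, leaves it about the same in 33 and raises it in 16: this step is one of the 51 with the lower barrier; in SMD acetonitrile lowers this step's barrier.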